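`C[N:2]([CH2:1][CH:9]=[CH2:5])[C:8](C1CCC1)=[CH2:7]`

A: Take the ring of atoms in which the bonds change: N2, C1, C9, C5, C7, C8. In the reactant `C[N:2]([CH2:1][CH:9]=[CH2:5])[C:8](C1CCC1)=[CH2:7]` five of the links between them are already there, and the ends C7 and C5 are unbonded.
B: Then the step closes that gap?
A: Yes. C7-C5 forms and N2-C1 breaks. Around these two, C8-N2 rises to a double bond, C1-C9 rises to a double bond, C7-C8 drops to a single bond and C9-C5 drops to a single bond. The product is `C/[N:2]=[C:8](\C1CCC1)[CH2:7][CH2:5][CH:9]=[CH2:1]`, with the methyl group still on N2 and the cyclobutyl group still on C8.
B: One molecule in, one molecule out. What shape do the reacting atoms take at the saddle point?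
A: There they form a ring of six atoms, a boat. The saddle point and the minima on both sides were optimised at B3LYP-D3(BJ)/def2-SVP in the gas phase; every other level is a single point on those structures.
B: Then my questions are these. How high is the barrier at the level of the optimisation? What do the other two levels give for the same step? And how far does each stand from the geometry's own level?
A: A convention comes before any energy: energies are given in electronic energy at B3LYP-D3(BJ)/def2-SVP in the gas phase, unless something else is named, and a barrier is counted from the reactant at its lowest located minimum.
B: Understood. Now the barriers, please, one basis set and then the other under one functional, and afterwards the second functional.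
A: For this boat saddle point, keeping the structures of the saddle point and of the minima on both sides as B3LYP-D3(BJ)/def2-SVP gave them, the barrier in electronic energy above the reactant at its lowest located minimum in the gas phase is 38.7 kcal/mol at B3LYP-D3(BJ)/def2-SVP, 36.4 kcal/mol at B3LYP-D3(BJ)/6-31G(d) and 40.3 kcal/mol at PBE0-D3(BJ)/def2-SVP.
B: And the reaction energies of the step, in that order of levels?
A: The geometry's own level yields a reaction energy in electronic energy between the separate, relaxed molecules of the two sides at B3LYP-D3(BJ)/def2-SVP in the gas phase that comes to -4.9 kcal/mol. With the second basis set the calculation finds a reaction energy in electronic energy between the separate, relaxed molecules of the two sides at B3LYP-D3(BJ)/6-31G(d)//B3LYP-D3(BJ)/def2-SVP in the gas phase that comes to -7.3 kcal/mol. The third level returns a reaction energy in electronic energy between the separate, relaxed molecules of the two sides at PBE0-D3(BJ)/def2-SVP//B3LYP-D3(BJ)/def2-SVP in the gas phase that comes to -5.2 kcal/mol.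
B: Then the shifts of the barrier against the geometry's own level. What does the change of basis set do?
A: Computed on the same structures, in electronic energy in the gas phase, the change from B3LYP-D3(BJ)/def2-SVP to B3LYP-D3(BJ)/6-31G(d)//B3LYP-D3(BJ)/def2-SVP lowers the barrier, counted from the reactant at its lowest located minimum, by 2.3 kcal/mol.
B: And the change to the third level?
A: For that one, in electronic energy in the gas phase, the change from B3LYP-D3(BJ)/def2-SVP to PBE0-D3(BJ)/def2-SVP//B3LYP-D3(BJ)/def2-SVP raises the barrier, counted from the reactant at its lowest located minimum, by 1.6 kcal/mol.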